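`N/[CH:2]=[C:3](/O)C[C:6](=O)[OH:4]`

C6-C3, C2-O4 and C6-O4 are the bonds to make and break in `N/[CH:2]=[C:3](/O)C[C:6](=O)[OH:4]>>N[CH:2]([OH:4])[C:3]1(O)C[C:6]1=O`. A carbon-carbon bond forms, a carbon-oxygen bond forms, a carbon-oxygen bond breaks and a carbon-carbon double bond becomes a single bond: this pattern the step shares with the other members of its class, steps that start from one molecule, all from a public data set, all recomputed alike. In the steps of one class the same bonds change and the same ones share an atom; the members have at most 10 non-hydrogen atoms.

Reactant first: an open chain of four carbons with no ring in it. C2 is one end of the carbon-carbon double bond and bears the amino group and one hydrogen. C3, the other end, bears a hydroxyl group and a methylene group. That methylene links to C6, the carbon of a carboxylic acid group, and C6 bears a carbonyl oxygen and the hydroxyl oxygen O4 with its hydrogen. The step trades partners among these atoms: C6-O4 breaks, C6-C3 forms, C2-O4 forms, and C3-C2 drops to a single bond. At the saddle point C2, C3, C6 and O4, the reacting atoms, make up a ring of four atoms. The product is a cyclopropanone, with a ring of three carbons: C3, the methylene carbon and C6. C6 is now the ring's ketone carbon. C3 now bears its hydroxyl group and C2 outside the ring. C2 now bears the amino group, one hydrogen and O4 as a hydroxyl group.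

Both barriers are electronic energies in the gas phase, counted from the minimum at the reactant end of the path, on geometries from B3LYP-D3(BJ)/def2-SVP. The barrier of this step: 81.3 kcal/mol at B3LYP-D3(BJ)/def2-SVP; 81.4 kcal/mol at ωB97M-V/def2-TZVP; the move, +0.1 kcal/mol. For that change the class's median is +0.1 kcal/mol over 125 steps computed alike; eight of ten lie between -1.9 kcal/mol and +3.1 kcal/mol; this step lies inside that span. In the median the class hardly moves, by +0.1 kcal/mol: what matters is the allowance; the barrier at ωB97M-V/def2-TZVP of a next step computed alike is estimated by its barrier at B3LYP-D3(BJ)/def2-SVP with the class's median added, give or take 3.0 kcal/mol: in the class itself that held for eight of ten or more of the steps. This step itself: 81.3 kcal/mol at B3LYP-D3(BJ)/def2-SVP against 81.4 kcal/mol at ωB97M-V/def2-TZVP, 0.1 kcal/mol apart; with the median added 81.4 kcal/mol, 0.0 kcal/mol apart: within the allowance. This step is itself among the 125 steps counted.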